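What happens when this ketene meets methoxyacetylene, and what barrier can I quote for the step?

Start with what is drawn: `CC(=O)OC[C:8](=[C:3]=[O:6])[C:1](C)=[O:4].CO[C:2]#[CH:10]>>CO[c:2]1[o:4][c:1](C)[c:8](COC(C)=O)[c:3](=[O:6])[cH:10]1`. In the ketene, C8 carries an acetoxymethyl group and an acetyl group, and the acetyl group is attached through C1, which bears a methyl group and O4. C8 is also double-bonded to C3, the central ketene carbon, and C3 is double-bonded to O6. In the alkyne, C2 carries the methoxy group and C10 carries the one hydrogen.

Now walk along the ketene from O4. O4 is double-bonded to C1, C1 is single-bonded to C8, and C8 is double-bonded to C3. That gives a chain of four atoms with an oxygen at one end and the central ketene carbon at the other. The alkyne brings two carbons, and in the product these tie the two ends of the chain together: O4-C2 forms and C3-C10 forms, in the same step.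

The product ring has six atoms, five carbons and one oxygen. Going round it from O4, you meet C2, C10, C3, C8 and C1, and then you are back at O4.

Next, look at the bonds in between. O4-C1 drops to a single bond, C1-C8 rises to a double bond, and C8-C3 drops to a single bond. C2-C10, a triple bond in the alkyne, is a double bond in the ring as drawn. C3 holds on to O6 as the ring carbonyl. The methoxy group ends up on C2, beside the ring oxygen O4, and C10 with its hydrogen stands next to the carbonyl carbon C3. The methyl group on C1 and the acetoxymethyl group on C8 stay where they were.

How high is the saddle point on the way to that ring?

No structure was relaxed in a solvent: each number there rests on single points at the gas-phase geometries and is set against the gas phase; energies are electronic, at B3LYP-D3(BJ)/def2-SVP, the barrier counted from the complex of the two partners; 0.5 kcal/mol or less counts as about the same.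

For this step the calculation finds a barrier of 12.4 kcal/mol in the gas phase.

In the conductor-like model acetonitrile raises the barrier by 0.9 kcal/mol and toluene raises it by 0.5 kcal/mol: the second counts as about the same as in the gas phase.

In SMD acetonitrile raises the barrier by 1.4 kcal/mol and toluene raises it by 0.5 kcal/mol: the second counts as about the same as in the gas phase.

The conductor-like model and SMD lie within 0.5 kcal/mol of each other in the barrier, for each solvent.

By charge is meant the IAO charge.

The labelled atoms are the acetyl carbon C1 and its oxygen O4, the ketene carbons C8 and C3 with the ketene oxygen O6, and the alkyne carbons C2 and C10; O4-C2 and C3-C10 form, and C1-C8, O4-C1, C8-C3 and C2-C10 change their bond order, while C3-O6, drawn double on both sides, changes only in its computed order.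

The labelled atoms bear about as much charge, whatever its sign, at the transition state as at the reactant end of the path.

Take 100 steps computed alike whose labelled atoms bear about as much charge, signs aside, at the transition state: acetonitrile in the conductor-like model lowers the barrier in 46 of them, leaves it about the same in 36 and raises it in 18; this step is among the 18 with the higher barrier; in SMD acetonitrile raises this step's barrier.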